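`O=[C:6]=[C:5](C(F)(F)F)C(F)(F)F.[CH:4]#[CH:9]>>O=[C:6]1[C:5](C(F)(F)F)(C(F)(F)F)[CH:9]=[CH:4]1`

`O=[C:6]=[C:5](F)F.[CH:4]#[CH:9]>>O=[C:6]1[C:5](F)(F)[CH:9]=[CH:4]1`

Each of the two reactions drawn here, read from left to right, is a [2+2] cycloaddition of a ketene with an alkyne to a cyclobutenone.

One change separates the two structures: the trifluoromethyl member has two trifluoromethyl groups on C5 of the ketene, and the fluoro member has two fluorine atoms there. Note the position: the varied groups are attached directly to C5, a reacting atom that gains a new bond. Each ketene runs oxygen, C6, C5, with double bonds from C6 to the oxygen and from C6 to C5. The partner in both members is the same alkyne: two carbons, C4 and C9, joined by a triple bond, each carrying one hydrogen. Two bonds form in both reactions: C5-C9 and C6-C4. C5-C6 drops to a single bond. C4-C9 is drawn double in the product. Each drawn product has a four-membered ring. Ring members: C4, C5, C6, C9. C6 keeps its oxygen as the ring carbonyl, and C5 is now a saturated ring carbon holding both varied groups. The products are two cyclobutenones that differ at that carbon alone.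

The geometries come from B3LYP-D3(BJ)/def2-SVP for both levels; which barrier is the lower is said only for gaps over 1.0 kcal/mol; the two barriers have one kind of zero: the separated molecules; the kind of energy and the medium stay the same throughout: electronic energy, in the gas phase.

For the trifluoromethyl member the barrier at B3LYP-D3(BJ)/def2-SVP is 26.1 kcal/mol, for the fluoro member it is 6.3 kcal/mol: the two lie 19.8 kcal/mol apart, and the fluoro member has the lower barrier.

The barriers at B3LYP-D3(BJ)/def2-TZVP are 29.6 kcal/mol for the trifluoromethyl member and 8.1 kcal/mol for the fluoro member; the gap is 21.5 kcal/mol, and the lower barrier is the fluoro member's.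

Set against B3LYP-D3(BJ)/def2-SVP, B3LYP-D3(BJ)/def2-TZVP moves the trifluoromethyl member's barrier by +3.5 kcal/mol and the fluoro member's by +1.8 kcal/mol; the gap between the two, counted as the fluoro member's barrier less the trifluoromethyl member's, changes from -19.8 kcal/mol to -21.5 kcal/mol, by 1.7 kcal/mol.

Over 60 counted pairs, made of 53 reactions of this class, a single barrier moves by a median of 2.9 kcal/mol, the gap of a pair by a median of 0.8 kcal/mol, signs left aside; eight of ten gaps keep within 1.3 kcal/mol; counted over the 50 pairs whose gap is called at B3LYP-D3(BJ)/def2-SVP: the same order at B3LYP-D3(BJ)/def2-TZVP in 46, the other order in none, too close to call in 4; the count holds this pair too.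

Turning to a further pair of the class, the gap at B3LYP-D3(BJ)/def2-TZVP is usually found within 1.3 kcal/mol of the gap at B3LYP-D3(BJ)/def2-SVP; a single barrier is another matter: its median move, 2.9 kcal/mol, is at least twice the gap's, 0.8 kcal/mol; the 1.3 kcal/mol comes from the spread of the gaps' moves and holds nothing of the error of either level.

The gap of this pair moves by 1.7 kcal/mol, which lies beyond the 1.3 kcal/mol of eight in ten; the fluoro member has the lower barrier at B3LYP-D3(BJ)/def2-SVP and at B3LYP-D3(BJ)/def2-TZVP alike: the order holds.

How often such an estimate holds was counted on some computed cases of the class; for further cases it may hold less often.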